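`c1csc(/[CH:7]=[CH:1]/[CH:5]=[CH2:9])c1.CO/[CH:8]=[CH:2]/C#N`

The ring of the reacting atoms at the saddle point has six members, C7, C1, C5, C9, C8 and C2, and it belongs to the step `c1csc(/[CH:7]=[CH:1]/[CH:5]=[CH2:9])c1.CO/[CH:8]=[CH:2]/C#N>>CO[C@@H:8]1[CH2:9][CH:5]=[CH:1][C@@H:7](c2cccs2)[C@H:2]1C#N`. As drawn, from left to right, this step is a Diels-Alder reaction. In the first molecule, a chain of four carbons runs from C7, which carries the five-membered sulfur ring, through C1 and C5 to the methylene end C9. In the second molecule, C8 carries the methoxy group and C2 carries the cyano group. Two bonds form, C9-C8 and C7-C2, and the product contains a six-membered carbon ring. C5-C1 rises to a double bond, whereas C9-C5, C1-C7 and C8-C2 each drop to a single bond. With the cyano group as the reference group, the transition state is endo.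

The saddle point and the minima on both sides were optimised at B3LYP-D3(BJ)/def2-SVP, and each of the other levels here is a single point on those geometries. What is the barrier at the geometry's own level, what is the reaction energy, and how far do these numbers differ from level to level?

Unless something else is named, an energy here is an electronic energy at B3LYP-D3(BJ)/def2-SVP in the gas phase and a barrier is counted from the separated molecules. For this step, the calculation gives a 19.2 kcal/mol barrier above the separated molecules, in electronic energy at B3LYP-D3(BJ)/def2-SVP in the gas phase. Between the two sides lies a reaction energy of -31.2 kcal/mol between the separate, relaxed molecules of the two sides, in electronic energy at B3LYP-D3(BJ)/def2-SVP in the gas phase.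

The next level to consider keeps the basis set and leaves off the dispersion term. For the saddle point, it comes to a 31.5 kcal/mol barrier above the separated molecules, in electronic energy at B3LYP/def2-SVP//B3LYP-D3(BJ)/def2-SVP in the gas phase. The two sides are then separated by a reaction energy of -19.6 kcal/mol between the separate, relaxed molecules of the two sides, in electronic energy at B3LYP/def2-SVP//B3LYP-D3(BJ)/def2-SVP in the gas phase. What does the dispersion term itself contribute? At B3LYP-D3(BJ)/def2-SVP, in electronic energy, the D3(BJ) dispersion term lowers the barrier, counted from the separated molecules, by 12.3 kcal/mol.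

Another functional with another basis set comes next, M06-2X/6-31G(d). Its single points yield a 21.5 kcal/mol barrier above the separated molecules, in electronic energy at M06-2X/6-31G(d)//B3LYP-D3(BJ)/def2-SVP in the gas phase. For the two sides, they yield a reaction energy of -38.3 kcal/mol between the separate, relaxed molecules of the two sides, in electronic energy at M06-2X/6-31G(d)//B3LYP-D3(BJ)/def2-SVP in the gas phase. Against the geometry's own level, with B3LYP-D3(BJ)/def2-SVP as the reference, M06-2X/6-31G(d)//B3LYP-D3(BJ)/def2-SVP gives a barrier, counted from the separated molecules, that is 2.3 kcal/mol higher, in electronic energy in the gas phase.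

Two levels remain, and they share one basis set. The first of them, PBE0-D3(BJ)/def2-TZVP, has a 20.0 kcal/mol barrier above the separated molecules, in electronic energy at PBE0-D3(BJ)/def2-TZVP//B3LYP-D3(BJ)/def2-SVP in the gas phase. It also has a reaction energy of -34.8 kcal/mol between the separate, relaxed molecules of the two sides, in electronic energy at PBE0-D3(BJ)/def2-TZVP//B3LYP-D3(BJ)/def2-SVP in the gas phase. The shift is stated plainly: with B3LYP-D3(BJ)/def2-SVP as the reference, PBE0-D3(BJ)/def2-TZVP//B3LYP-D3(BJ)/def2-SVP moves the barrier, counted from the separated molecules, by no more than 0.8 kcal/mol, in electronic energy in the gas phase: the two values count as about the same.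

The second, ωB97M-V/def2-TZVP, arrives at a 25.2 kcal/mol barrier above the separated molecules, in electronic energy at ωB97M-V/def2-TZVP//B3LYP-D3(BJ)/def2-SVP in the gas phase. For the two sides, it arrives at a reaction energy of -36.4 kcal/mol between the separate, relaxed molecules of the two sides, in electronic energy at ωB97M-V/def2-TZVP//B3LYP-D3(BJ)/def2-SVP in the gas phase. Measured on the same reference, with B3LYP-D3(BJ)/def2-SVP as the reference, ωB97M-V/def2-TZVP//B3LYP-D3(BJ)/def2-SVP gives a barrier, counted from the separated molecules, that is 6.0 kcal/mol higher, in electronic energy in the gas phase.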